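Let us put both reactions on the board. The dipole is the same in each, `C[C:4](C)=[N+:5]=[N-:2]`, with two methyl groups on its carbon end, C4, and with N2 at its nitrogen end. The alkene is `[CH2:7]=[C:6](C)C=O` in the formyl member and `[CH2:7]=[C:6](C)C` in the methyl member. Both alkenes have a methylene end, C7, and an inner carbon, C6, that carries one methyl group in common. The second group on C6 is the one we change: a formyl group in one member, a methyl group in the other. That puts the change directly on an atom that gains a bond. Drawn out, the formyl reaction is `C[C:4](C)=[N+:5]=[N-:2].C[C:6](C=O)=[CH2:7]>>C[C:4]1(C)[N:5]=[N:2][C@:6](C)(C=O)[CH2:7]1`. Two new bonds form, C4-C7 and N2-C6, and the ring closes through N5.

What would we say from the structures alone? The forecaster reasoned that the diazo compound would act as a nucleophilic dipole. It reasoned that a formyl group conjugated with the double bond would lower the empty orbital of the alkene and draw that orbital toward C7. To the forecaster the methyl partner would offer only poor orbital matching. The forecaster expected the formyl member to have the lower barrier by a margin typical of swapping a conjugating acceptor for an inert alkyl group.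

What follows is electronic energy at ωB97M-V/def2-TZVP on geometries from B3LYP-D3(BJ)/def2-SVP in the gas phase wherever nothing else is named, with each barrier counted from the separated molecules. On the direction of the effect, the blind forecast that the formyl member would have the lower barrier holds: the barrier in electronic energy above the separated molecules at ωB97M-V/def2-TZVP//B3LYP-D3(BJ)/def2-SVP in the gas phase for the methyl member, 13.6 kcal/mol, is higher than that for the formyl member, 6.9 kcal/mol. In the calculation, the barrier in electronic energy above the separated molecules at ωB97M-V/def2-TZVP//B3LYP-D3(BJ)/def2-SVP in the gas phase of the formyl member lies 6.7 kcal/mol below that of the methyl member. On the size of that gap, the blind forecast of 7.0 kcal/mol for the gap by which the formyl member would lie below the other, both barriers taken in electronic energy above the separated molecules at ωB97M-V/def2-TZVP//B3LYP-D3(BJ)/def2-SVP in the gas phase, came out 0.3 kcal/mol too large, which counts as a hit.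

Now we look at the two transition states and take the bonds one at a time. The bond orders are of Wiberg's kind, in the IAO basis and the charges are IAO charges, at B3LYP-D3(BJ)/def2-SVP. The group we swapped stands on C6. We start with the bond that closes on that carbon, N2-C6. N2-C6 at the transition state of the formyl member, 2.50 Å, is longer than that bond at the transition state of the methyl member, 2.31 Å. At the opposite end of the alkene we turn to C4-C7, the bond from the dipole's carbon end to the methylene. C4-C7 at the transition state of the methyl member, 2.26 Å, is longer than that bond at the transition state of the formyl member, 2.18 Å. Within the formyl member we can set these two bonds against each other: C4-C7 is further along than N2-C6 at the transition state of the formyl member. Along the path, the transition state is early in both members.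

Now the four atoms that take on new bonds, starting with the dipole's carbon end. The charge on C4 at the transition state of the methyl member, 0.05 e, and that at the transition state of the formyl member, 0.05 e, are about the same. Its partner in the new bond is C7, and here the charge on C7 at the transition state of the methyl member, -0.32 e, is more negative than that at the transition state of the formyl member, -0.26 e. On the nitrogen end of the dipole, the charge on N2 at the transition state of the formyl member, -0.09 e, is more positive than that at the transition state of the methyl member, -0.13 e. That leaves C6, the atom with the changed group, where the charge on C6 at the transition state of the formyl member, -0.08 e, is more negative than that at the transition state of the methyl member, 0.02 e.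

Then we go to the end of the step, with the ring closed: the reaction energy in electronic energy between the separate, relaxed molecules of the two sides at ωB97M-V/def2-TZVP//B3LYP-D3(BJ)/def2-SVP in the gas phase for the formyl member, -39.9 kcal/mol, is higher than that for the methyl member, -43.8 kcal/mol.

Back to the bond on the changed carbon. How does the N2-C6 distance at the transition state go with the barrier in this pair?

In this pair the lower barrier in electronic energy above the separated molecules at ωB97M-V/def2-TZVP//B3LYP-D3(BJ)/def2-SVP in the gas phase goes with the longer N2-C6 distance at the transition state.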